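What happens when this aldehyde meets this imine, and how high is the climb?

Start with the drawing: `C[CH:3]=[O:8].C/[CH:4]=[N:9]/[CH:5](C)O>>C[CH:3]([OH:8])[CH:4](C)/[N:9]=[C:5](/C)O`. On the left, C3 carries a methyl group and a double bond to O8. C4 carries a methyl group and a double bond to N9. N9 is joined to C5, which bears a methyl group, a hydroxyl group and H5. On the right, C3 and C4 are joined, O8 carries the former H5, and the double bond at N9 now goes to C5. So C3-C4 forms, O8-H5 forms and C5-H5 breaks. C4-N9 and C3-O8 each drop to a single bond, while C5-N9 rises to a double bond. The atoms C3, C4, N9, C5, H5 and O8 make up the ring of the transition state.

What should one look for? The forecaster reasoned that these changes would be coupled as in an ene reaction. It expected one concerted transition state and no hidden intermediate. The forecaster thought the hydroxyl group on C5 would weaken C5-H5 and help the hydrogen transfer. It reasoned that the imine would be a weaker pi donor than an alkene. The forecaster judged that the barrier should lie above that of unactivated carbonyl-ene chemistry. It reasoned that pi donation and hydrogen transfer would reinforce each other. The forecaster expected C3-C4 and O8-H5 to develop to a comparable extent. The transition state should sit roughly midway between the two ends.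

Now for the path itself. The level is B3LYP-D3(BJ)/def2-SVP in the gas phase and the energies are given in electronic energy, unless something else is named; a barrier is counted from the complex of the two partners. Bond orders are Wiberg bond orders in the IAO basis and charges are IAO charges.

Watch the atoms around H5, and the gap between C3 and C4. 26% into the stretch of the path in which the bonds change, the electronic energy at B3LYP-D3(BJ)/def2-SVP in the gas phase stands at 20.5 kcal/mol above the complex of the two partners; C3-C4 is 2.48 Å long (bond order 0.07), O8-H5 is 1.68 Å long (0.08), C5-H5 is 1.11 Å long (0.82).

Where does the transition state lie? The transition state lies at 59% of the stretch of the path in which the bonds change. The blind forecast that the transition state would be central holds: judged by how far the bond changes have come, the transition state is central. Of the two bonds to H5, C5-H5 and O8-H5 are about equally far along at the transition state.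

The same three bonds, C3-C4, O8-H5 and C5-H5, come next. 59% into the stretch of the path in which the bonds change, the electronic energy at B3LYP-D3(BJ)/def2-SVP in the gas phase stands at 36.9 kcal/mol above the complex of the two partners; C3-C4 is 2.18 Å long (bond order 0.38), O8-H5 is 1.23 Å long (0.43), C5-H5 is 1.35 Å long (0.42). The point at 59% of that stretch is not the path's end: its energy stands 50.7 kcal/mol above the minimum at the product end of the path. The step has a -13.8 kcal/mol reaction energy in electronic energy between the minima at the two ends of the path at B3LYP-D3(BJ)/def2-SVP in the gas phase.

How high is the climb? The climb comes out as a 36.9 kcal/mol barrier in electronic energy above the complex of the two partners at B3LYP-D3(BJ)/def2-SVP in the gas phase. Right beside it stands a 42.5 kcal/mol barrier in electronic energy above the complex of the two partners at ωB97M-V/def2-TZVP//B3LYP-D3(BJ)/def2-SVP in the gas phase. On the height of the climb, the blind forecast of 37.0 kcal/mol for the barrier in electronic energy above the complex of the two partners at B3LYP-D3(BJ)/def2-SVP in the gas phase came out 0.1 kcal/mol too high, which counts as a hit. For the course of the path, the blind forecast that the path would run in one stage holds: along the path the bonds change in one stage. Concerning the sequence, the forecast that the two bonds would change together along the path is left without a verdict here.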